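`C=[C:3]([CH:8]=O)/[C:4](N)=[C:6](\C)N>>C=[C:3]=[C:4](N)[C:6](C)(N)[CH:8]=O`

As drawn, the reactant is a diene that carries a formyl group on one inner carbon, an amino group on the other, and a further amino group and a methyl group on the terminal carbon. The product is an allene with the formyl group on a fully substituted carbon. The formyl group changes its place: C6-C8 forms and C3-C8 breaks, through a ring of four atoms at the transition state.

The Wiberg bond orders (IAO basis, at B3LYP-D3(BJ)/def2-SVP) of the bonds that change, each at the reactant end of the path, at the transition state and at the product end: C6-C8 0.01, 0.68, 0.94; C3-C8 1.04, 0.65, 0.02; C4-C3 1.07, 1.16, 1.74; C4-C6 1.61, 1.01, 0.91.

Both of these bonds end at C8, the carbon of the formyl group, which sits between the carbon it leaves and the carbon it joins. In the calculation, of the bonds that form or break, C6-C8, which forms, has come furthest at the transition state, 73% of its change in bond order, and C3-C8, which breaks, least, 39%.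

In e, and once more in the order reactant end of the path, transition state, product end, the labelled atoms bear these IAO charges, at B3LYP-D3(BJ)/def2-SVP: C8 0.25, 0.18, 0.26; C3 -0.05, -0.08, -0.11; C4 0.01, 0.19, 0.08; C6 0.10, 0.07, 0.10.

C4 is the carbon that bears the first amino group; it lies between C3, the coming central carbon of the allene, and C6, the carbon with the methyl group and the second amino group, and it has no bond to the formyl carbon in either drawing. For this atom the calculation finds that of the three places it is at the transition state that C4 is most positive: by 0.18 e against the reactant end of the path, by 0.11 e against the product end.

Reactant end of the path, transition state, product end: in that order, the sum of the Wiberg orders of the changing bonds that end at one atom: C4 (C4-C3 and C4-C6): 2.68, 2.17, 2.65, the transition state's the lowest of the three.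

Where a labelled carbon or hydrogen atom with two or more changing bonds is more positive at the transition state than at either end of the path, the sum of these bonds' orders is lowest at the transition state, by 0.10 or more against both ends, in 84 of every 100 such atoms in the steps computed for this set as this one was, neither lowest nor highest by that much in 15, and highest in 1; C4 belongs to the 84 with the lowest sum at the transition state.

For the passage of the formyl group from C3 to C6 the computed path has a barrier in electronic energy above the minimum at the reactant end of the path at ωB97M-V/def2-TZVP//B3LYP-D3(BJ)/def2-SVP in the gas phase that comes to 48.9 kcal/mol.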